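The thought that comes at once on seeing `CC(C)[SiH2:9][CH2:4][C:8]#[N:2]>>CC(C)[SiH2:9][N:2]=[C:8]=[CH2:4]` is that the silicon atom must travel from one end of a chain to the other. The step drawn here, read from left to right, is a 1,3 shift of silicon from carbon to nitrogen in alpha-silyl nitriles. What must change can be read from the drawing. On the left Si9 carries the isopropyl group and is bonded to C4, and C4 is bonded to C8, the carbon of the cyano group, with N2 at its end. On the right Si9 stands on N2, and N2, C8 and C4 form a chain of two double bonds that ends in a methylene group. So Si9-N2 forms, Si9-C4 breaks, C4-C8 rises to a double bond, and C8-N2 goes from triple to double as drawn.

What would such a move cost, and what would its saddle point look like? The forecaster pictured a concerted migration through a five-coordinate silicon. It reasoned that silicon would be a good migrating atom because it would expand its coordination readily. The forecaster argued that the main cost would be geometric. It expected a sharp bend at C8, forced on the linear nitrile. It also expected part of the triple bond to be lost while the link from Si9 to N2 was still weak. The forecaster expected Si9-C4 to be stretched well beyond its normal length at the saddle point. It expected Si9-N2 to be partly formed there. The forecaster reasoned that bond making and bond breaking should be comparably advanced, so the saddle point should sit near the middle of the path.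

What sort of point lies between the two ends? The optimised structure has a single imaginary frequency of 400i cm-1. How high does it stand? The setting, unless another is named: electronic energy, ωB97M-V/def2-TZVP//B3LYP-D3(BJ)/def2-SVP, the gas phase, with a barrier measured from the minimum at the reactant end of the path. The climb comes out as a barrier that comes to 52.3 kcal/mol above the minimum at the reactant end of the path, in electronic energy at ωB97M-V/def2-TZVP//B3LYP-D3(BJ)/def2-SVP in the gas phase. The blind forecast of 33.0 kcal/mol for the barrier in electronic energy above the minimum at the reactant end of the path at ωB97M-V/def2-TZVP//B3LYP-D3(BJ)/def2-SVP in the gas phase turned out 19.3 kcal/mol too low. And what of the product end? Here the calculation gives a reaction energy that comes to 9.0 kcal/mol between the minima at the two ends of the path, in electronic energy at ωB97M-V/def2-TZVP//B3LYP-D3(BJ)/def2-SVP in the gas phase.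

Next, the geometry: how long is the bond that silicon leaves? The computed structures have Si9-C4 measuring 1.92 Å at the reactant end of the path and Si9-C4 measuring 2.46 Å at the transition state. The forecast of 2.25 Å for Si9-C4 turned out 0.21 Å too short. And the bond that silicon reaches for? The path holds Si9-N2 measuring 1.76 Å at the product end of the path and Si9-N2 measuring 2.21 Å at the transition state. The forecast of 2.05 Å for Si9-N2 turned out 0.16 Å too short.

Lengths alone leave open how much bonding remains, so a measure of bonding has to be named. The charges are IAO charges and the bond orders are of Wiberg's kind, in the IAO basis, at B3LYP-D3(BJ)/def2-SVP. The two bonds to silicon show a bond order of 0.25 for Si9-N2 at the transition state and a bond order of 0.24 for Si9-C4. The carbon chain shows a bond order of 1.33 for C4-C8 and a bond order of 2.32 for C8-N2. Where does the charge sit meanwhile? The migrating atom appears as Si9 with a charge of 0.80 e at the reactant end of the path and Si9 with a charge of 0.96 e at the transition state. The atom it reaches appears as N2 with a charge of -0.25 e at the reactant end of the path and N2 with a charge of -0.36 e at the transition state. The atom it leaves appears as C4 with a charge of -0.55 e at the reactant end of the path and C4 with a charge of -0.54 e at the transition state.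

How far has each bond come? Si9-N2 stands at 28% of its change in bond order. Si9-C4 stands at 74% of its change in bond order. At the transition state, Si9-C4 is further along than Si9-N2. By this measure, bond making lags further behind bond breaking than the forecast of comparable progress suggested. What does the motion across the saddle point involve? Of the stretching of the two forming and breaking bonds in the imaginary mode, Si9-C4 makes up 51%. Along the path the bonds change in one stage. On average the two forming and breaking bonds stand at 51% of their change in bond order at the transition state. The blind forecast that the transition state would be central holds: the transition state is central.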